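Could you take me through this step and tell me how far its barrier is corrected?

Let us begin with the groups that sit on the reacting atoms as drawn: `C/[C:3](=[CH:2]\O)[CH:4](C)[CH:5]=O>>C[C:3]1([CH:5]=O)[CH:2](O)[CH:4]1C`. A class here gathers steps in which the same bonds change; in this step two carbon-carbon bonds form, a carbon-carbon bond breaks and a carbon-carbon double bond becomes a single bond; its fellow members are steps that start from one molecule, from a public data set, recomputed here. Membership goes by the changing bonds and by which of them share an atom, not by what else the molecule bears; the largest member has 10 non-hydrogen atoms.

The reactant is an open chain, an enol that also carries an aldehyde. C2 bears the hydroxyl group and one hydrogen, and it is double-bonded to C3. C3 bears a methyl group and is singly bonded to C4. C4 bears a methyl group and one hydrogen, and it holds the formyl carbon C5. C4 is the one atom that lies between the double bond and the formyl group.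

Each bond that forms joins two atoms that share a neighbour in the reactant: C2 and C4 share C3, and C3 and C5 share C4. In the step, C4-C5 breaks and C3-C5 forms, which puts the formyl group on C3 in place of C4. C4-C2 forms, and C3-C2 drops to a single bond. At the saddle point the reacting atoms form a ring of four atoms.

The product is a cyclopropane, and its new three-membered ring is made of C2, C3 and C4. C3 now bears the methyl group and the formyl group, C2 the hydroxyl group and one hydrogen, and C4 a methyl group and one hydrogen.

Both barriers count from the minimum at the reactant end of the path, at B3LYP-D3(BJ)/def2-SVP in the gas phase, with geometries and harmonic frequencies of that level; in this class one molecule passes through the saddle point. The energy that vibrations keep at absolute zero, the zero-point energy, differs between starting point and saddle point: that difference is added to the electronic barrier. In electronic energy the barrier is 75.0 kcal/mol, with zero-point energy 73.4 kcal/mol: this step's correction comes to -1.6 kcal/mol. The class is counted over 257 steps: their median correction is -2.0 kcal/mol, and four in five of them fall between -3.1 kcal/mol and -1.3 kcal/mol; the step told here lies inside that range. A margin of 1.1 kcal/mol around the electronic barrier less 2.0 kcal/mol took in at least four in five of these steps: keep it for a further step. For this step the median correction gives 73.0 kcal/mol, the computed barrier 73.4 kcal/mol: a gap of 0.4 kcal/mol, inside the margin.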